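Ring to watch in `[CH2:5]=[N+:3]=[N-:1].CCN(C)[C:8]#[N:6]>>CCN(C)[C:8]1=[N:6][N:1]=[N:3][CH2:5]1`: five atoms, C5, N3, N1, N6 and C8. As drawn, from left to right, this step is a 1,3-dipolar cycloaddition of a diazo compound to a nitrile.

Walk round it once. C5 is the methylene carbon of `[CH2:5]=[N+:3]=[N-:1]`, it carries two hydrogens, and it is bonded to N3. N3 is the central nitrogen of the diazo unit, formally positive, and it is bonded to N1, the terminal nitrogen, formally negative. C8 and N6 are the two atoms of the cyano group in `CCN(C)[C:8]#[N:6]`. C8 also carries the amine nitrogen, which bears one ethyl and one methyl group; that nitrogen stays outside the ring. N6 has no other neighbour.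

Two bonds form, C5-C8 and N1-N6, and these two close the ring. The old bonds need a look as well. C5-N3 drops to a single bond. C8-N6 is drawn triple in `CCN(C)[C:8]#[N:6]` and double in `CCN(C)[C:8]1=[N:6][N:1]=[N:3][CH2:5]1`. N3-N1 is drawn double on both sides. Reading round the ring of `CCN(C)[C:8]1=[N:6][N:1]=[N:3][CH2:5]1`: C5 to N3 single, N3 to N1 double, N1 to N6 single, N6 to C8 double, C8 to C5 single. The formal charges of `C=[N+]=[N-]` are gone in that drawing.

Three things to pin down: where the transition state lies, how far the bond changes have come there, and how high it stands.

Conventions for everything below: barriers are counted from the complex of the two partners; unless something else is named they are given in electronic energy, in the gas phase, at B3LYP-D3(BJ)/def2-SVP. Also, bond orders are Wiberg bond orders in the IAO basis and charges are IAO charges.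

Now the path itself. The path has a single stage. Where does the transition state lie? The transition state comes at 36% of the stretch of the path in which the bonds change. How far have the bond changes come at that point? Judged by how far the bond changes have come at the transition state, 30% on average (under 40% early, over 60% late), the transition state is early; the per cent of the stretch says where it lies on the way, which is another measure. And how high does it stand? The climb comes out as a 25.1 kcal/mol barrier in electronic energy above the complex of the two partners at B3LYP-D3(BJ)/def2-SVP in the gas phase. Beside it stands a 26.0 kcal/mol barrier in electronic energy above the complex of the two partners at ωB97M-V/def2-TZVP//B3LYP-D3(BJ)/def2-SVP in the gas phase.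

Back in the ring, the atom pairs to look at are C5 with C8 and N1 with N6. 50% into the stretch of the path in which the bonds change, the electronic energy at B3LYP-D3(BJ)/def2-SVP in the gas phase stands at 21.3 kcal/mol above the complex of the two partners; C5-C8 is 1.87 Å long (bond order 0.63), N1-N6 is 2.21 Å long (0.44).

Same two bonds once more, C5-C8 and N1-N6. 99% into that stretch the energy stands at -12.0 kcal/mol; C5-C8 is 1.51 Å long (bond order 0.98), N1-N6 is 1.51 Å long (1.02).

The point at 99% of that stretch is not the path's end: its energy stands 5.5 kcal/mol above the minimum at the product end of the path. The calculation gives a reaction energy in electronic energy between the minima at the two ends of the path at B3LYP-D3(BJ)/def2-SVP in the gas phase that comes to -17.5 kcal/mol.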